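Two carbon-carbon bonds have to be made in `O=[C:8]=[C:3](F)F.FC(F)(F)OC[C:6]#[CH:7]>>O=[C:8]1[C:3](F)(F)[C:6](COC(F)(F)F)=[CH:7]1`: C3-C6 and C8-C7. No bond is drawn as breaking outright. C3-C8, double in the starting molecule, drops to a single bond, and C7-C6, triple in the starting molecule, is double in the product. As drawn, from left to right, this step is a [2+2] cycloaddition of a ketene with an alkyne to a cyclobutenone. C3 carries two fluorine atoms and C8 carries the oxygen. C6 is the inner alkyne carbon, bonded to a methylene group whose oxygen bears a trifluoromethyl group, and C7 is the terminal carbon with its hydrogen. The labels fix the pairing: C3 meets C6 and C8 meets C7. C3, C8, C7 and C6 make up a four-membered ring in the product, with C8 as its carbonyl carbon.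

The saddle point and the minima on both sides were optimised at B3LYP-D3(BJ)/def2-SVP, and every other level in this account is a single point on those geometries. How high is the barrier to this ring closure, and how far does that number differ from level to level? What becomes of the reaction energy at the same levels? The setting, unless another is named: electronic energy, B3LYP-D3(BJ)/def2-SVP, the gas phase, with a barrier measured from the separated molecules.

Consider first a change of basis set alone: from B3LYP-D3(BJ)/def2-SVP to B3LYP-D3(BJ)/6-31G(d)//B3LYP-D3(BJ)/def2-SVP the barrier, counted from the separated molecules, falls by 2.3 kcal/mol; both barriers are in electronic energy in the gas phase. The other basis set comes next: from B3LYP-D3(BJ)/def2-SVP to B3LYP-D3(BJ)/def2-TZVP//B3LYP-D3(BJ)/def2-SVP the barrier, counted from the separated molecules, rises by 2.7 kcal/mol; both barriers are in electronic energy in the gas phase. A change of functional and basis set at once is the last case: from B3LYP-D3(BJ)/def2-SVP to M06-2X/6-311+G(d,p)//B3LYP-D3(BJ)/def2-SVP the barrier, counted from the separated molecules, rises by 4.3 kcal/mol; both barriers are in electronic energy in the gas phase. Now the barriers themselves, in the same order of levels. With the saddle point and the minima on both sides kept as optimised at B3LYP-D3(BJ)/def2-SVP, the barrier in electronic energy above the separated molecules in the gas phase comes to 4.7 kcal/mol at B3LYP-D3(BJ)/def2-SVP, 2.4 kcal/mol at B3LYP-D3(BJ)/6-31G(d), 7.4 kcal/mol at B3LYP-D3(BJ)/def2-TZVP and 9.0 kcal/mol at M06-2X/6-311+G(d,p).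

Turning to the two ends of the path, the calculation arrives at a reaction energy of -74.8 kcal/mol at B3LYP-D3(BJ)/def2-SVP in the gas phase, in electronic energy, between the separate, relaxed molecules of the two sides. Single points on the same minima give a reaction energy of -77.2 kcal/mol at B3LYP-D3(BJ)/6-31G(d)//B3LYP-D3(BJ)/def2-SVP in the gas phase, in electronic energy, between the separate, relaxed molecules of the two sides and a reaction energy of -68.8 kcal/mol at B3LYP-D3(BJ)/def2-TZVP//B3LYP-D3(BJ)/def2-SVP in the gas phase, in electronic energy, between the separate, relaxed molecules of the two sides. The remaining single point, again on those minima, comes to a reaction energy of -72.7 kcal/mol at M06-2X/6-311+G(d,p)//B3LYP-D3(BJ)/def2-SVP in the gas phase, in electronic energy, between the separate, relaxed molecules of the two sides.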